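The forecaster sees the structures, the bonds that change, the level, the medium and the question asked; it sees no number of the calculation. We stand where it stands, at the board, with this drawn: `CO[C:2](=[CH2:8])[O:3][CH2:1][C:4](c1ccccc1F)=[CH2:7]>>CO[C:2]([CH2:8][CH2:7][C:4](c1ccccc1F)=[CH2:1])=[O:3]`.

As drawn, from left to right, this step is a Claisen-type [3,3]-sigmatropic rearrangement of an allyl vinyl or allyl aryl ether, sulfide or amine.

Let us read the left side slowly. C2 carries the methoxy group and O3, and a double bond joins it to the methylene carbon C8. O3 is joined to the methylene carbon C1, and C1 to C4. C4 carries the fluorophenyl group, with the fluorine ortho to the point of attachment, and a double bond joins C4 to the methylene carbon C7. Now the right side. The methoxy group stays on C2, and C2 is now the carbon of a methyl ester with O3 as its carbonyl oxygen. C8 is bonded to C7, and the fluorophenyl group stays on C4, which now has its double bond to C1.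

Which bonds have to change? C8-C7 forms and O3-C1 breaks. C2-O3 rises to a double bond, and so does C1-C4. C8-C2 drops to a single bond, and so does C4-C7. The reacting atoms C8, C2, O3, C1, C4 and C7 form a ring of six atoms at the transition state, and that ring is a chair.

Now the forecast. The forecaster reasoned that the methoxy group on C2 would stabilise the transition state and lower the barrier. The forecaster argued that this alkoxy donor would make the transition state more dissociative. O3-C1 should then be stretched appreciably but not broken. C8-C7 should still be long, in a somewhat polarized ring. The forecaster reasoned that trading a carbon-carbon pi bond for a strong carbonyl and a new sigma bond would push the transition state toward the reactant side. The forecaster concluded that the ring would sit roughly midway in bond-order terms and that the transition state would be central. The forecaster expected the free-energy barrier to include the entropic cost of organising the chair.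

Then the calculation. What do the optimised structures say of the two distances? For C8-C7 they have a C8-C7 distance of 1.54 Å at the product end of the path and a C8-C7 distance of 2.40 Å at the transition state. The forecast of 2.35 Å for C8-C7 proved 0.05 Å too short, which counts as a hit.

The same question goes to O3-C1. Here we write down an O3-C1 distance of 1.44 Å at the reactant end of the path and an O3-C1 distance of 1.81 Å at the transition state. The forecast of 1.95 Å for O3-C1 proved 0.14 Å too long, which counts as a hit.

How far has the ring come? For that we want bond orders and charges, and on this board the charges are IAO charges and the bond orders are of Wiberg's kind, in the IAO basis, at B3LYP-D3(BJ)/def2-SVP. The two bonds we started from stand at a C8-C7 bond order of 0.28 at the transition state and an O3-C1 bond order of 0.52. The ring also holds a C2-O3 bond order of 1.29 and a C1-C4 bond order of 1.28. Beside them stand a C8-C2 bond order of 1.49 and a C4-C7 bond order of 1.54. Counted along the way to the product, C8-C7 has covered 28% of the way to its product bond order, and O3-C1 has covered 43% of the way to its product bond order. The two forming and breaking bonds have made 36% of their change in bond order on average, and the calculation adds a synchronicity of 0.79 at the transition state.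

The blind forecast that the transition state would be central does not hold: this is an early transition state.

And the path as a whole? Along the path the bonds change in one stage.

What about the charges on the atoms of the ring? We set each saddle-point value beside its value in the reactant. The oxygen has -0.37 e on O3 at the reactant end of the path and -0.44 e on O3 at the transition state. Its carbon neighbour has -0.05 e on C1 at the reactant end of the path and -0.10 e on C1 at the transition state. At the other bond we write -0.38 e on C8 at the reactant end of the path and -0.36 e on C8 at the transition state. Its partner has -0.26 e on C7 at the reactant end of the path and -0.21 e on C7 at the transition state.

Energies are what remain on the board, and they need a frame: here the level is B3LYP-D3(BJ)/def2-TZVP//B3LYP-D3(BJ)/def2-SVP in the gas phase, energies are told in free energy (low modes after Grimme, 1 M) and a barrier is measured from the reactant at its lowest located minimum, save where something else is named. Between the two ends of the drawing the calculation places a reaction energy of -36.3 kcal/mol at B3LYP-D3(BJ)/def2-TZVP//B3LYP-D3(BJ)/def2-SVP in the gas phase, in free energy (low modes after Grimme, 1 M), between the reactant and the product, each at its lowest located minimum.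

What does a surrounding medium do to the climb? Two continuum models go up beside each other. Here the barrier, counted from the reactant at its lowest located minimum, moves by 0.1 kcal/mol on the way from the gas phase into the SMD (solvation model based on density) continuum model of toluene, at B3LYP-D3(BJ)/def2-SVP, in electronic energy: the two values count as about the same. Beside it, the barrier, counted from the reactant at its lowest located minimum, moves by 0.1 kcal/mol on the way from the gas phase into the SMD (solvation model based on density) continuum model of acetonitrile, at B3LYP-D3(BJ)/def2-SVP, in electronic energy: the two values count as about the same.

That leaves the height of the climb itself. One set of structures, the saddle point and the minima on both sides as optimised at B3LYP-D3(BJ)/def2-SVP, gives a barrier in free energy (low modes after Grimme, 1 M) above the reactant at its lowest located minimum in the gas phase of 17.8 kcal/mol at B3LYP-D3(BJ)/def2-SVP, 19.9 kcal/mol at PBE0-D3(BJ)/def2-SVP, 21.3 kcal/mol at ωB97X-D/6-311+G(d,p), 22.3 kcal/mol at ωB97X-D/def2-TZVP and 16.6 kcal/mol at B3LYP-D3(BJ)/def2-TZVP. The blind forecast of 25.0 kcal/mol for the barrier in free energy (low modes after Grimme, 1 M) above the reactant at its lowest located minimum at B3LYP-D3(BJ)/def2-TZVP//B3LYP-D3(BJ)/def2-SVP in the gas phase proved 8.4 kcal/mol too high.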